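`C[C:5](=[O:1])[N:3](c1ccc(C(F)(F)F)cc1)[SiH3:8]`

N3 carries three groups in the reactant: a silyl group through Si8, a phenyl ring with a trifluoromethyl group para to the nitrogen, and an acetyl group through C5. Next to N3, C5 bears a methyl group and a double bond to O1, and O1 has no other bonding partner. Si8 bears three hydrogens beside its bond to N3. Drawn with its labels, the step runs `C[C:5](=[O:1])[N:3](c1ccc(C(F)(F)F)cc1)[SiH3:8]>>C/[C:5]([O:1][SiH3:8])=[N:3]\c1ccc(C(F)(F)F)cc1`.

As drawn, from left to right, this step is a 1,3-shift of a silyl group from nitrogen to oxygen.

Which bonds change between these two structures? Si8-O1 forms and Si8-N3 breaks. N3-C5 rises to a double bond, and C5-O1 drops to a single bond. One bond forms, one breaks and two change their order, all in the same step.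

What does the product bear at these atoms? Si8 is now bonded to O1 and still carries its three hydrogens. O1 links Si8 to C5, with a single bond on each side. C5 bears the methyl group, and its double bond now runs to N3. N3 has two partners left: C5 and the phenyl ring with its trifluoromethyl group.

Which groups stay in place? The methyl group stays on C5, the phenyl ring stays on N3, the trifluoromethyl group stays para to the nitrogen, and the three hydrogens stay on Si8. No bond to any of these groups stands among those that change. What moves is the silyl group, from one end of the chain of N3, C5 and O1 to the other.

What stands along that chain? At the nitrogen end stands the substituted phenyl ring, and in the middle C5 holds the methyl group. At the oxygen end the reactant has nothing beyond the double bond to C5, and the product has the silyl group there.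

Counted from the minimum at the reactant end of the path, the energies are electronic, at B3LYP-D3(BJ)/def2-SVP in the gas phase; how far a bond has come is measured by the share made of its change in Wiberg bond order from end to end of the path. 11.8 kcal/mol is the barrier, +1.7 kcal/mol the reaction energy. At the saddle point Si8-O1 measures 1.94 Å (bond order 0.44) and Si8-N3 measures 2.04 Å (bond order 0.46).

On the mean the two forming and breaking bonds have come 52% of their way at the saddle point; the 46 steps of its class computed alike show a median of 51%, eight of ten between 48% and 55%: this step lies inside that span. Up to a reaction energy of +9.2 kcal/mol, their median, these steps make up the less uphill half, with saddle points at a median of 49%; the other half at 53%: in this class the bonds have come less far at the saddle points of the less uphill steps; this step is of the less uphill half. Three classes computed alike, in the order of their median reaction energies, each with that median and with the median of how far the bonds have come at its saddle points: an intramolecular Diels-Alder reaction, 166 steps: -36.3 kcal/mol, 35%; a 6 pi electrocyclic ring closure, 174 steps: -22.7 kcal/mol, 40%; this step's class, 46 steps: +9.2 kcal/mol, 51%. Eight of ten or more of the steps of this step's class keep within 4 points of its median; allow for as much on a next step of the class; less far the less uphill that next step is.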